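The aldehyde `C[C@@H]([CH:6]=[O:7])c1ccc(Br)cc1` has its carbonyl carbon C6 joined to a saturated carbon that bears a methyl group and a 4-bromophenyl group. In the aldehyde `CCC[C@@H](C)C=O` the corresponding carbon bears a methyl group and a propyl group. Each aldehyde meets `[BH3-:1][NH3+:4]`, in which B1 holds the hydrogen H1 and N4 holds the hydrogen H4. The reaction as drawn for the 4-bromophenyl member is `[BH3-:1][NH3+:4].C[C@H](c1ccc(Br)cc1)[CH:6]=[O:7]>>[BH2:1][NH2:4].C[C@H](c1ccc(Br)cc1)[CH2:6][OH:7]`. In both members H1-C6 and H4-O7 form, and B1-H1 and H4-N4 break. C6-O7 drops to a single bond. The 4-bromophenyl member ends in `C[C@@H]([CH2:6][OH:7])c1ccc(Br)cc1` and `BN`, the propyl member in `CCC[C@@H](C)[CH2:6][OH:7]` and `BN`. The group that differs sits on the carbon next to C6, an atom whose own bonds stay as drawn on both sides.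

From the structures, the forecaster reasoned that the 4-bromophenyl group would draw electrons through the saturated carbon and leave C6 more positive. It reasoned that the propyl chain would donate weakly and make C6 a poorer target for the hydride. The forecaster judged that the hydride transfer would be the more demanding part of the event, so the member with the more electrophilic C6 should pass the transition state more easily. It judged the shapes of the two groups too alike to oppose that pull. The forecaster expected the 4-bromophenyl member to have the lower barrier, and it expected a gap limited by the one saturated carbon between the group and C6.

Unless something else is named, an energy here is an electronic energy at ωB97M-V/def2-TZVP on geometries from B3LYP-D3(BJ)/def2-SVP in the gas phase, and a barrier is counted from the separated molecules. The blind forecast that the 4-bromophenyl member would have the lower barrier holds: the barrier in electronic energy above the separated molecules at ωB97M-V/def2-TZVP//B3LYP-D3(BJ)/def2-SVP in the gas phase for the propyl member, 4.3 kcal/mol, is higher than that for the 4-bromophenyl member, 2.0 kcal/mol. On the size of the gap, the blind forecast of 1.5 kcal/mol for the gap by which the 4-bromophenyl member would lie below the other, both barriers taken in electronic energy above the separated molecules at ωB97M-V/def2-TZVP//B3LYP-D3(BJ)/def2-SVP in the gas phase, came out 0.8 kcal/mol too small, which counts as a hit. Set side by side, the barrier in electronic energy above the separated molecules at ωB97M-V/def2-TZVP//B3LYP-D3(BJ)/def2-SVP in the gas phase of the propyl member lies 2.3 kcal/mol above that of the 4-bromophenyl member.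

The transition states come next. Charges are IAO charges and bond orders are Wiberg bond orders in the IAO basis, at B3LYP-D3(BJ)/def2-SVP. The transition state is early in both members. The group that differs stands next to C6. The bond to ask about next is H1-C6, with B1-H1 as its partner in the transfer of H1. Here B1-H1 and H1-C6 are about equally far along at the transition state of the 4-bromophenyl member, and at the transition state of the propyl member, B1-H1 and H1-C6 are about equally far along. On the nitrogen and oxygen side, at the transition state of the 4-bromophenyl member, H4-O7 and H4-N4 are about equally far along, and at the transition state of the propyl member, H4-O7 and H4-N4 are about equally far along. How do the two transfers stand against each other? At the transition state of the 4-bromophenyl member, H4-O7 is less advanced than H1-C6, and at the transition state of the 4-bromophenyl member, H4-N4 is less advanced than H1-C6. Seen from boron, B1-H1 is further along than H4-O7 at the transition state of the 4-bromophenyl member, and B1-H1 is further along than H4-N4 at the transition state of the 4-bromophenyl member.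

Member against member, the two members are about the same in the share of its change in bond order that H4-O7 has made, the share of its change in bond order that H1-C6 has made, the share of its change in bond order that H4-N4 has made, the share of its change in bond order that B1-H1 has made, the charge on H4, the charge on N4, the charge on H1, the charge on C6 and the charge on O7, all at the transition state. The boron atom appears as B1 with a charge of -0.16 e at the transition state of the 4-bromophenyl member, beside B1 with a charge of -0.18 e at the transition state of the propyl member. At the far end of the step, the reaction energy in electronic energy between the separate, relaxed molecules of the two sides at ωB97M-V/def2-TZVP//B3LYP-D3(BJ)/def2-SVP in the gas phase for the propyl member, -22.9 kcal/mol, is higher than that for the 4-bromophenyl member, -24.3 kcal/mol. Last, the barrier in electronic energy above the separated molecules at B3LYP-D3(BJ)/def2-SVP in the gas phase for the 4-bromophenyl member, -4.5 kcal/mol, is lower than that for the propyl member, -0.9 kcal/mol.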